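`C[S@:6](=[O:9])[C:7](C)(C)[CH2:8]CCC#N>>C[S:6][OH:9].C[C:7](C)=[CH:8]CCC#N`

`C[S@@:6](=[O:9])[C:7](C)(C)[CH2:8]CC(F)F>>C[S:6][OH:9].C[C:7](C)=[CH:8]CC(F)F`

Read from left to right, both reactions drawn here are of one class: each is a sulfoxide syn elimination.

The same reacting core stands in the cyanomethyl member and in the difluoromethyl member. Each reactant is a sulfoxide whose sulfur, S6, carries a methyl group, the oxygen O9 and the quaternary carbon C7. C7 bears two methyl groups and is bonded to the methylene carbon C8, which holds the hydrogen H8. In both reactions H8 passes from carbon to oxygen: H8-O9 forms and H8-C8 breaks, while C7-S6 breaks as well. C8-C7 rises to a double bond, and S6-O9 drops to a single bond. The group that is changed stands on the chain beyond C8. C8 is bonded to another methylene carbon, and this carbon carries a cyanomethyl group in the cyanomethyl member and a difluoromethyl group in the difluoromethyl member. The changed group lies on no atom that gains or loses a bond, but on a neighbour of one. Both reactions give methanesulfenic acid, in which S6 keeps its methyl group and O9 carries the former H8. The other product is an alkene with two methyl groups on C7, and its chain still carries the changed group.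

The zero of both barriers is the reactant at its lowest located minimum; electronic energy and the gas phase apply to every barrier here; two barriers that lie 1.0 kcal/mol or less apart count as too close to call; both levels use one set of geometries, optimised at B3LYP-D3(BJ)/def2-SVP. The cyanomethyl member's barrier stands at 22.6 kcal/mol and the difluoromethyl member's at 21.6 kcal/mol at B3LYP-D3(BJ)/def2-SVP, a gap of 1.0 kcal/mol: too close to call. At ωB97M-V/def2-TZVP one finds a barrier of 34.8 kcal/mol for the cyanomethyl member and of 33.7 kcal/mol for the difluoromethyl member, a gap of 1.1 kcal/mol with the difluoromethyl member as the lower. Going from B3LYP-D3(BJ)/def2-SVP to ωB97M-V/def2-TZVP, the barrier of the cyanomethyl member moves by +12.2 kcal/mol, that of the difluoromethyl member by +12.1 kcal/mol; with its sign, as the difluoromethyl member's barrier less the cyanomethyl member's, the gap reads -1.0 kcal/mol and then -1.1 kcal/mol: a move of 0.1 kcal/mol. Over 71 counted pairs, made of 85 reactions of this class, the sizes of the moves have these medians: 11.7 kcal/mol for a barrier, 0.8 kcal/mol for a gap; for eight of ten gaps the move is 1.9 kcal/mol or less; of the 41 pairs whose gap is called at B3LYP-D3(BJ)/def2-SVP, the order at ωB97M-V/def2-TZVP is the same in 34, the reverse in none and too close to call in 7; this pair is among those counted. Where a further pair of the class comes in, what the gap is at B3LYP-D3(BJ)/def2-SVP serves as the estimate at ωB97M-V/def2-TZVP, and eight of ten stay within 1.9 kcal/mol of that; the barriers themselves move at least twice as far: 11.7 kcal/mol in the median against 0.8 kcal/mol; these numbers leave aside how near either level comes to the truth. With 0.1 kcal/mol, the move of this pair's gap lies within the allowance of 1.9 kcal/mol; the order of the two is too close to call at B3LYP-D3(BJ)/def2-SVP and called at ωB97M-V/def2-TZVP, with the difluoromethyl member the lower.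

How often such an estimate holds was counted on some computed cases of the class; for further cases it may hold less often.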